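We put the step on the board: `CC/[CH:8]=[N+:2](\C)[CH2-:1].CC(C)[C:4]#[CH:9]>>CC[C@@H:8]1[N:2](C)[CH2:1][CH:9]=[C:4]1C(C)C`. The forecaster thought straight away of the driving force: two pi systems would become two strong new bonds. Such a step should be very exothermic, and its transition state should be early, with both forming bonds still long.

The step drawn here, read from left to right, is a 1,3-dipolar cycloaddition of an azomethine ylide to an alkyne. Partner A is `[CH2-:1]/[N+:2](C)=[CH:8]/CC`, which bears C1, N2 and C8, and partner B is `[CH:9]#[C:4]C(C)C`, which bears C4 and C9.

Let us read the drawing slowly. C1 is a bare methylene end of the ylide, and C8 carries an ethyl group. C9 is the bare terminal carbon of the alkyne, and C4 carries an isopropyl group. The new bonds join bare end to bare end in C1-C9 and substituted end to substituted end in C8-C4. The product is a five-membered ring with N2 in it and a double bond between C4 and C9, while the C8-N2 double bond has become a single bond.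

The forecaster reasoned that C1 would be the more nucleophilic, more carbanion-like end of the ylide. It reasoned that C1 would therefore lead the attack on C9. The forecaster argued that the ethyl group on C8 and the isopropyl group on C4 would get in each other's way, and that this would delay closure of C8-C4 further. From the structures one would then expect C1-C9 to be the shorter of the two distances at the saddle point.

For the height of the step, the forecaster judged that the ylide would be very reactive. It reasoned that the unactivated alkyne would raise the barrier somewhat.

Now we turn to the calculation and begin with the geometry of the saddle point, where the reacting atoms form a ring of five atoms. The optimised structure has a C8-C4 distance of 2.61 Å at the transition state. The forecast of 2.50 Å for C8-C4 proved 0.11 Å too short, which counts as a hit. Turning to the other new bond, we find a C1-C9 distance of 2.54 Å. The forecast of 2.22 Å for C1-C9 proved 0.32 Å too short. Side by side, C1-C9 at the transition state, 2.54 Å, is shorter than C8-C4, 2.61 Å. For scale, the path ends with a C8-C4 distance of 1.54 Å at the product end of the path and a C1-C9 distance of 1.52 Å.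

Distances alone leave us wanting a second measure, so we write up the convention: charges are IAO charges and bond orders are Wiberg bond orders in the IAO basis, at B3LYP-D3(BJ)/def2-SVP. In these terms the saddle point carries a bond order of 0.16 for C8-C4 at the transition state and a bond order of 0.19 for C1-C9. The bonds already present in the partners stand at a bond order of 1.34 for C8-N2, a bond order of 1.34 for C1-N2 and a bond order of 2.68 for C4-C9. Measured along the way to the product, C8-C4 has covered 15% of the way to its product bond order, and C1-C9 has covered 17% of the way to its product bond order. On average the two forming bonds stand at 16% of their change in bond order. Comparing the two, at the transition state, C1-C9 and C8-C4 are about equally far along. Looking at the whole route, the path has a single stage. The blind forecast that the transition state would be early holds: the saddle point is early.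

Across the gap between the two molecules, partner A has given up 0.11 e of charge at the transition state, and partner B has taken up 0.11 e of charge at the transition state.

A word on energies now: unless something else is named, an energy here is an electronic energy at ωB97M-V/def2-TZVP on geometries from B3LYP-D3(BJ)/def2-SVP in the gas phase and a barrier is counted from the complex of the two partners. The cost of reshaping the molecules begins with an electronic distortion energy of partner A of 3.3 kcal/mol at B3LYP-D3(BJ)/def2-SVP in the gas phase. The alkyne side comes with an electronic distortion energy of partner B of 5.3 kcal/mol at B3LYP-D3(BJ)/def2-SVP in the gas phase. Against these costs stands an electronic interaction energy of -12.0 kcal/mol between the two distorted partners at the transition state at B3LYP-D3(BJ)/def2-SVP in the gas phase.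

For the step as a whole, the calculation has a -82.6 kcal/mol reaction energy in electronic energy between the minima at the two ends of the path at ωB97M-V/def2-TZVP//B3LYP-D3(BJ)/def2-SVP in the gas phase. That leaves the height of the step, and here we write down a barrier that comes to 3.4 kcal/mol in electronic energy above the complex of the two partners at ωB97M-V/def2-TZVP//B3LYP-D3(BJ)/def2-SVP in the gas phase. The blind forecast of 12.0 kcal/mol for the barrier in electronic energy above the complex of the two partners at ωB97M-V/def2-TZVP//B3LYP-D3(BJ)/def2-SVP in the gas phase proved 8.6 kcal/mol too high.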